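Start with what you can read off the structures as drawn: `CC(C)C/[N:4]=[C:9](\C)[CH:8]=[C:2](C)[CH3:7]>>CC(C)C[NH:4]/[C:9](C)=[CH:8]\[C:2](C)=[CH2:7]`. What sits on the reacting atoms? N4 carries an isobutyl group and is doubly bonded to C9. C9 bears a methyl group and is joined to C8, which holds one hydrogen. C2 bears two methyl groups as drawn, and one of them is C7, the carbon that holds H7.

What has to change? H7 leaves C7 and a new N-H bond forms at N4. Along the chain, C7-C2 rises to a double bond, C2-C8 drops to a single bond, C8-C9 rises to a double bond, and C9-N4 drops to a single bond.

The step drawn here, read from left to right, is a [1,5] sigmatropic shift of hydrogen from a methyl group, cis to the imine carbon and facing the lone pair of nitrogen, to the nitrogen of a 1-azadiene, giving a dienamine.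

What would you expect from the structures alone? The forecaster reasoned that a cyclic shift of this kind would carry an intrinsic cost of its own, with the hydrogen shared between the two ends of the chain. It argued that nitrogen would take up the hydrogen better than carbon, so the barrier should lie somewhat below that of an all-carbon chain. It judged that the methyl groups on C2 and C9 would add only slight stabilisation. The forecaster argued that the carbon-nitrogen double bond of the imine would outweigh the new carbon-carbon double bond, and that the exchange of bonds to hydrogen would roughly balance. It expected the conjugation of the nitrogen lone pair with the diene to offset this only partly, so the step should be mildly uphill.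

How high is the climb, then? Here the level is ωB97M-V/def2-TZVP//B3LYP-D3(BJ)/def2-SVP in the gas phase, energies are told in electronic energy and a barrier is measured from the reactant at its lowest located minimum, save where something else is named. The calculation gives a 27.6 kcal/mol barrier at ωB97M-V/def2-TZVP//B3LYP-D3(BJ)/def2-SVP in the gas phase, in electronic energy, above the reactant at its lowest located minimum. The blind forecast of 33.0 kcal/mol for the barrier in electronic energy above the reactant at its lowest located minimum at ωB97M-V/def2-TZVP//B3LYP-D3(BJ)/def2-SVP in the gas phase lies 5.4 kcal/mol over the calculated value.

Now go through the kinds of energy, starting from that bare electronic value. Zero-point energy comes next, with a 25.0 kcal/mol barrier at ωB97M-V/def2-TZVP//B3LYP-D3(BJ)/def2-SVP in the gas phase, in electronic energy with zero-point energy, above the reactant at its lowest located minimum. With enthalpy you reach a 24.4 kcal/mol barrier at ωB97M-V/def2-TZVP//B3LYP-D3(BJ)/def2-SVP in the gas phase, in enthalpy, above the reactant at its lowest located minimum.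

The free energy of activation is the gap in free energy between the transition state and the reactant, the quantity on which a rate constant depends. The harmonic treatment gives a 26.3 kcal/mol barrier at ωB97M-V/def2-TZVP//B3LYP-D3(BJ)/def2-SVP in the gas phase, in free energy (harmonic, 1 atm), above the reactant at its lowest located minimum. At the other standard state you read a 26.3 kcal/mol barrier at ωB97M-V/def2-TZVP//B3LYP-D3(BJ)/def2-SVP in the gas phase, in free energy (harmonic, 1 M), above the reactant at its lowest located minimum. Treat the low modes after Grimme and you arrive at a 25.8 kcal/mol barrier at ωB97M-V/def2-TZVP//B3LYP-D3(BJ)/def2-SVP in the gas phase, in free energy (low modes after Grimme, 1 atm), above the reactant at its lowest located minimum. The same low modes at the other standard state give a 25.8 kcal/mol barrier at ωB97M-V/def2-TZVP//B3LYP-D3(BJ)/def2-SVP in the gas phase, in free energy (low modes after Grimme, 1 M), above the reactant at its lowest located minimum.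

From where do you count? So far every count has started from the reactant at its lowest located minimum. The minimum at the reactant end of the path is a starting point of its own. Here you find a 27.6 kcal/mol barrier at ωB97M-V/def2-TZVP//B3LYP-D3(BJ)/def2-SVP in the gas phase, in electronic energy, above the minimum at the reactant end of the path.

Where does the step lead?

The step has a reaction energy of 2.1 kcal/mol at B3LYP-D3(BJ)/def2-SVP in the gas phase, in electronic energy, between the minima at the two ends of the path.

The path shows a reaction energy of 2.8 kcal/mol at ωB97M-V/def2-TZVP//B3LYP-D3(BJ)/def2-SVP in the gas phase, in electronic energy, between the minima at the two ends of the path.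

The calculation finds a reaction energy of 2.8 kcal/mol at ωB97M-V/def2-TZVP//B3LYP-D3(BJ)/def2-SVP in the gas phase, in electronic energy, between the reactant and the product, each at its lowest located minimum.

The blind forecast of 4.0 kcal/mol for the reaction energy in electronic energy between the reactant and the product, each at its lowest located minimum at ωB97M-V/def2-TZVP//B3LYP-D3(BJ)/def2-SVP in the gas phase lies 1.2 kcal/mol over the calculated value and counts as a hit.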